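Drawn with labels, the step reads `c1ccccc1-c1nnn(CC(N(C[CH:8]=[CH2:2])c2n(C3CCCCC3)nc([c:6]2)C2CC2)=O)n1>>C1CCC(CC1)n1nc([c:6]2[C@@H:8]([CH2:2])CN(c12)C(Cn1nc(-c2ccccc2)nn1)=O)C1CC1`. C6 is a carbon of a pyrazole ring and carries no hydrogen in the reactant. One ring neighbour of C6 bears the cyclopropyl group, and the other bears the amide nitrogen. The cyclohexyl group sits on the ring nitrogen next to that amide-bearing carbon. The amide nitrogen also carries an acyl group with a phenyltetrazole on it, and an allyl group, in which C8 is the inner alkene carbon and C2 the terminal methylene.

Which bonds change between the two drawings? C8-C6 forms, and C2-C8 falls to a single bond. No drawn bond breaks. In the product, C2 is a methylene carbon with the unpaired electron, attached to C8 on the new ring.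

In kind, the step is an attack of an aryl radical on an allyl group that closes a five-membered ring.

How far apart are the reacting carbons at the transition state, and what does the alkene bond look like there? The computed structure shows C8-C6 measuring 2.24 Å in the transition state and a C2-C8 distance of 1.35 Å at the saddle.

What are the values to set beside these? The alkene bond appears with C2-C8 at 1.32 Å at the path's start and a C2-C8 distance of 1.48 Å at the path's end. The new ring bond comes out with C8-C6 at 1.52 Å at the end of the path.

How high is the barrier to this closure? For the energies, gas-phase electronic energy is meant, measured from the starting minimum. Both energies and geometries were produced by a neural network potential named OrbMol v2. The calculation puts the closure at a barrier of 4.2 kcal/mol. The path was followed from one starting conformer.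

Where does the step finish in energy? The balance is a reaction energy that comes to -31.4 kcal/mol from start to end of the path. The potential aims to copy ωB97M-V with def2-TZVPD.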